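Bonds to account for, read off the drawing `[H]/[N:4]=[CH:9]/N.[H]/N=C\N(C)C[CH3:7]>>[H]/N=C\N(C)C[CH2:7][CH:9](N)[NH2:4]`: C9-C7, N4-H7, C7-H7 and C9-N4. The steps classed with this one are steps that start from two molecules, taken from a public data set and computed anew; they share one pattern of bonds with it: a carbon-carbon bond forms, a hydrogen-nitrogen bond forms, a carbon-hydrogen bond breaks and a carbon-nitrogen double bond becomes a single bond. The sorting looks at the changing bonds and at which of them share an atom, at nothing beyond in the molecules; the members hold up to 10 non-hydrogen atoms.

One molecule is formamidine, `[H]/[N:4]=[CH:9]/N`: a single carbon, C9, carrying one hydrogen, an amino group and a double bond to N4, and N4 has one hydrogen of its own. The other, `[H]/N=C\N(C)C[CH3:7]`, is a formamidine too, with a methyl group and an ethyl group on its amino nitrogen. Both molecules are neutral as drawn. C7 is the terminal carbon of that ethyl group, with three hydrogens, and H7 is one of them. The only carbon bonded to C7 is the ethyl methylene, which links it to the amino nitrogen. C7-H7 breaks and N4-H7 forms, so H7 passes from carbon to nitrogen. C9-C7 forms and joins the two molecules, and C9-N4 drops to a single bond. At the saddle point C7, H7, N4 and C9 make a ring of four atoms. The product is one molecule, `[H]/N=C\N(C)C[CH2:7][CH:9](N)[NH2:4]`: C9 now bears C7, one hydrogen and two amino groups, one of them N4 with the former H7 as its second hydrogen, and C7 is a methylene.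

Both barriers are electronic energies in the gas phase, counted from the separated molecules, on geometries from B3LYP-D3(BJ)/def2-SVP. Between M06-2X/def2-TZVP and ωB97M-V/def2-TZVP this step's barrier moves by -0.9 kcal/mol: from 69.0 kcal/mol to 68.1 kcal/mol. Of its class 76 steps are computed alike: for them that move has a median of -0.9 kcal/mol, and eight of ten lie between -1.6 kcal/mol and +0.5 kcal/mol: this step lies inside that span. A median move of -0.9 kcal/mol is less than the scatter around it: the allowance counts for more than the median; the barrier at ωB97M-V/def2-TZVP of a next step computed alike is estimated by its barrier at M06-2X/def2-TZVP with the class's median added, give or take 1.4 kcal/mol: it held in eight of ten or more of these steps. For this step the sum of 69.0 kcal/mol and the median is 68.1 kcal/mol; the barrier at ωB97M-V/def2-TZVP is 68.1 kcal/mol, 0.0 kcal/mol away, within the allowance; without the median the distance is 0.9 kcal/mol. This step belongs to the 76 steps counted.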